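`C[N+:4](C)(C)[N-:1][C:3](=[O:7])[C:6]1(C(=O)C(F)(F)F)CC1`

Three methyl groups sit on the positively charged N4 in `C[N+:4](C)(C)[N-:1][C:3](=[O:7])[C:6]1(C(=O)C(F)(F)F)CC1>>C[N:4](C)C.O=C(C(F)(F)F)[C:6]1([N:1]=[C:3]=[O:7])CC1`. Its neighbour N1 carries the negative charge and is bonded to C3, the carbon of a carbonyl group with O7 on it. C3 in turn hangs on C6, a carbon of a three-membered ring, and C6 also bears a second carbonyl group, this one capped by a trifluoromethyl group. On the right-hand side the amine stands free with its three methyl groups. There, C6 holds N1 directly, and N1, C3 and O7 are linked by double bonds. The ketone and the ring are drawn unchanged. Reading the two sides against each other, C6-N1 forms, while C6-C3 and N1-N4 break. C3-N1 rises to a double bond.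

The step drawn here, read from left to right, is a Curtius-type rearrangement of an N-acyl aminimide, the carbon group passing from the acyl carbon to nitrogen as the tertiary amine leaves.

The saddle point and the minima on both sides were optimised at B3LYP-D3(BJ)/def2-SVP, and every other level here is a single point on those geometries. What I want to know is plain. How high is the barrier for this one step? How much does that number depend on the level? And what does each level give for the energy between the two sides?

For the numbers, energies are given in electronic energy at B3LYP-D3(BJ)/def2-SVP in the gas phase and a barrier is counted from the reactant at its lowest located minimum, unless something else is named.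

Start with the shifts. From B3LYP-D3(BJ)/def2-SVP to B3LYP/6-31G(d)//B3LYP-D3(BJ)/def2-SVP the barrier, counted from the reactant at its lowest located minimum, falls by 4.1 kcal/mol; both barriers are in electronic energy in the gas phase. Take the dispersion term by itself: at B3LYP-D3(BJ)/def2-SVP, in electronic energy, the D3(BJ) dispersion term raises the barrier, counted from the reactant at its lowest located minimum, by 1.8 kcal/mol. Now a change of both functional and basis set: from B3LYP-D3(BJ)/def2-SVP to ωB97M-V/def2-TZVP//B3LYP-D3(BJ)/def2-SVP the barrier, counted from the reactant at its lowest located minimum, rises by 3.8 kcal/mol; both barriers are in electronic energy in the gas phase.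

And the barriers themselves? Level after level on the same structures (the saddle point and the minima on both sides, from B3LYP-D3(BJ)/def2-SVP), the barrier in electronic energy above the reactant at its lowest located minimum in the gas phase reads 39.3 kcal/mol at B3LYP-D3(BJ)/def2-SVP, 35.2 kcal/mol at B3LYP/6-31G(d), 37.5 kcal/mol at B3LYP/def2-SVP and 43.1 kcal/mol at ωB97M-V/def2-TZVP.

What about the two sides of the drawing? The level of the geometry gives a -9.6 kcal/mol reaction energy in electronic energy between the separate, relaxed molecules of the two sides at B3LYP-D3(BJ)/def2-SVP in the gas phase. In the same order of levels as for the barrier come a -16.1 kcal/mol reaction energy in electronic energy between the separate, relaxed molecules of the two sides at B3LYP/6-31G(d)//B3LYP-D3(BJ)/def2-SVP in the gas phase and a -18.5 kcal/mol reaction energy in electronic energy between the separate, relaxed molecules of the two sides at B3LYP/def2-SVP//B3LYP-D3(BJ)/def2-SVP in the gas phase. Then comes a -7.1 kcal/mol reaction energy in electronic energy between the separate, relaxed molecules of the two sides at ωB97M-V/def2-TZVP//B3LYP-D3(BJ)/def2-SVP in the gas phase.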